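`Cl/[CH:8]=[CH:9]/[CH:3]=[CH2:1].N#Cc1cccc([CH:4]=[O:6])c1`

Chlorine sits on C8, one end of the carbon chain C8, C9, C3, C1, and the other end, C1, is a methylene end. The aldehyde carbon C4 carries a benzene ring with a cyano group in the meta position, and O6 is the carbonyl oxygen. The step as drawn is `Cl/[CH:8]=[CH:9]/[CH:3]=[CH2:1].N#Cc1cccc([CH:4]=[O:6])c1>>N#Cc1cccc([C@@H:4]2[C@@H:8](Cl)[CH:9]=[CH:3][CH2:1][O:6]2)c1`. The step drawn here, read from left to right, is a hetero-Diels-Alder reaction of a diene with a heterodienophile. C8-C4 forms and C1-O6 forms. C9-C3 rises to a double bond. C8-C9 drops to a single bond, C3-C1 drops to a single bond and C4-O6 drops to a single bond. The product is a six-membered ring with one oxygen in it. The transition state on this path is exo, and its reacting atoms form a ring of six atoms.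

From these structures the forecaster reasoned that a carbonyl double bond was a poor partner for a diene. It thought a lone chlorine a weak influence on the chain. The cyano group should lower the carbonyl acceptor orbital somewhat and should help electrons flow toward it. The forecaster concluded that the step would stay demanding with no Lewis acid present. For the reaction energy the forecaster reasoned that trading two pi bonds for two sigma bonds would favour the product. It argued that the strong carbonyl pi bond and the lost conjugation of the aldehyde would make the gain smaller than in an all-carbon case. The forecaster expected a downhill step all the same.

To put numbers on the step, unless something else is named, an energy here is an electronic energy at ωB97M-V/def2-TZVP on geometries from B3LYP-D3(BJ)/def2-SVP in the gas phase and a barrier is counted from the separated molecules. The calculation finds a barrier of 26.4 kcal/mol above the separated molecules, in electronic energy at ωB97M-V/def2-TZVP//B3LYP-D3(BJ)/def2-SVP in the gas phase. The blind forecast of 26.0 kcal/mol for the barrier in electronic energy above the separated molecules at ωB97M-V/def2-TZVP//B3LYP-D3(BJ)/def2-SVP in the gas phase came out 0.4 kcal/mol too low, which counts as a hit. Zero-point energy comes in next, with a barrier of 28.2 kcal/mol above the separated molecules, in electronic energy with zero-point energy at ωB97M-V/def2-TZVP//B3LYP-D3(BJ)/def2-SVP in the gas phase. Enthalpy brings a barrier of 27.3 kcal/mol above the separated molecules, in enthalpy at ωB97M-V/def2-TZVP//B3LYP-D3(BJ)/def2-SVP in the gas phase. The move to free energy gives a barrier of 41.6 kcal/mol above the separated molecules, in free energy (harmonic, 1 atm) at ωB97M-V/def2-TZVP//B3LYP-D3(BJ)/def2-SVP in the gas phase. A different treatment of the low modes yields a barrier of 42.6 kcal/mol above the separated molecules, in free energy (low modes after Grimme, 1 atm) at ωB97M-V/def2-TZVP//B3LYP-D3(BJ)/def2-SVP in the gas phase. For dissolved molecules the standard state of a free energy is the molar concentration, a mole of each species per litre, in place of a fixed gas pressure. On that standard state the harmonic treatment stands at a barrier of 39.7 kcal/mol above the separated molecules, in free energy (harmonic, 1 M) at ωB97M-V/def2-TZVP//B3LYP-D3(BJ)/def2-SVP in the gas phase. The low-mode treatment on the same standard state stands at a barrier of 40.7 kcal/mol above the separated molecules, in free energy (low modes after Grimme, 1 M) at ωB97M-V/def2-TZVP//B3LYP-D3(BJ)/def2-SVP in the gas phase.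

All of these count from the separated molecules. The other starting point is the minimum at the reactant end of the path, where the two partners form a complex. From that minimum the climb comes to a barrier of 29.3 kcal/mol above the complex of the two partners, in electronic energy at ωB97M-V/def2-TZVP//B3LYP-D3(BJ)/def2-SVP in the gas phase. The free energy from the same minimum shows a barrier of 32.7 kcal/mol above the complex of the two partners, in free energy (low modes after Grimme, 1 atm) at ωB97M-V/def2-TZVP//B3LYP-D3(BJ)/def2-SVP in the gas phase.

The path leads on to the product. The step has a reaction energy that comes to -22.6 kcal/mol between the minima at the two ends of the path, in electronic energy at ωB97M-V/def2-TZVP//B3LYP-D3(BJ)/def2-SVP in the gas phase. The same two minima have a reaction energy that comes to -19.0 kcal/mol between the minima at the two ends of the path, in electronic energy at B3LYP-D3(BJ)/def2-SVP in the gas phase. The two sides show a reaction energy that comes to -25.8 kcal/mol between the separate, relaxed molecules of the two sides, in electronic energy at ωB97M-V/def2-TZVP//B3LYP-D3(BJ)/def2-SVP in the gas phase. The blind forecast of -15.0 kcal/mol for the reaction energy in electronic energy between the separate, relaxed molecules of the two sides at ωB97M-V/def2-TZVP//B3LYP-D3(BJ)/def2-SVP in the gas phase came out 10.8 kcal/mol too high.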